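The forecaster could see the structures and the bonds that change, but it could see no number of the calculation. The reaction as drawn is `C(=O)(c1n[c:8](c(nc1N)N1C[C@@H](N(C2CCN(CC2)Cc2ccc(Cl)cc2)CC1)CC)[Cl:5])NC.c1[n-:3]ccc1>>C1C(N2[C@@H](CC)CN(c3[c:8](nc(c(N)n3)C(=O)NC)-[n:3]3cccc3)CC2)CCN(C1)Cc1ccc(cc1)Cl.[Cl-:5]`. The change drawn is an attack by an anionic nucleophile on an aromatic carbon that carries a halogen. The substrate holds a six-membered ring with two ring nitrogens. That ring also carries an amino group, a carboxamide group and a piperazine nitrogen. In the substrate C8 bears Cl5, and the ring carbon next to C8 bears the piperazine nitrogen. C8-N3 forms and C8-Cl5 breaks, which places N3 of the pyrrolide on C8 in the product and gives chloride as the second product.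

The forecaster reasoned that both ring nitrogens could accept negative charge, which should favour attack, but it was mistaken about the nitrogen meta to C8, as only the one next to C8 can take that charge by resonance. It expected the carboxamide group to help somewhat by withdrawing charge. It thought the amino group and the piperazine nitrogen would donate into the ring against this. The pyrrolide was thought to be a delocalised, weakly basic anion. The forecaster reasoned that the anion would have to give up some of its binding to the substrate in the gas phase to reach C8. It also reasoned that charge would have to concentrate on the ring. Chloride was thought to be a good leaving group. The forecaster argued that a weak nucleophile on a deactivated ring would need C8-N3 to be well developed before the ring could push out chloride. It expected a clear stretch of C8-Cl5 at the saddle, since the departure of chloride should have started. The forecaster concluded with one figure for the barrier and one for each of the two lengths.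

Coordinates and energies were obtained with OrbMol v2, a neural network potential. Barriers count from the complex of both partners, as gas-phase electronic energy. The computation yields a 21.2 kcal/mol barrier. The blind forecast of 18.0 kcal/mol for the barrier turned out 3.2 kcal/mol too low. For the step as a whole there is a -31.4 kcal/mol reaction energy, from the first minimum to the last, with the products still together as one complex. The barrier is counted from one arrangement and conformer of the partners, and a lower one is not ruled out.

The two changing bonds come next. The charges and the Wiberg bond orders were taken from GFN2-xTB. The new bond appears in the optimised structures as C8-N3 measuring 1.42 Å at the path's end and C8-N3 measuring 1.86 Å at the saddle. The guess of 1.85 Å for C8-N3 proved 0.01 Å too short. The saddle point has C8-N3 with a bond order of 0.49. Turning to the carbon-chlorine bond, the same structure has C8-Cl5 with a bond order of 0.82. Its length appears as C8-Cl5 measuring 1.75 Å at the path's start and C8-Cl5 measuring 1.84 Å at the transition state. The forecast of 2.10 Å for C8-Cl5 turned out 0.26 Å too long. The potential mimics ωB97M-V in def2-TZVPD. The energy of the saddle point was lowered by three tenths of a kcal/mol, a shift fitted to DFT on like steps.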